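`CC(=O)OCC[C@@:7]1([Cl:4])[N:9]=[N:1]1>>CC(=O)OCC[C:7][Cl:4].[N:9]#[N:1]` is the acetoxymethyl member, `FC(F)(F)OC[C@@:7]1([Cl:4])[N:9]=[N:1]1>>FC(F)(F)OC[C:7][Cl:4].[N:9]#[N:1]` the trifluoromethoxy member. The two reactions drawn here belong to one class: read from left to right, each is a loss of dinitrogen from a diazirine to a carbene.

Single change between the two: the methylene on the ring carbon carries an acetoxymethyl group in the acetoxymethyl member and a trifluoromethoxy group in the trifluoromethoxy member. The rest of the drawing is identical. Each reactant is a three-membered ring of one carbon and two nitrogens, with a double bond between the nitrogens. The ring carbon is C7, with chlorine Cl4 as one substituent and that methylene as the other; the ring nitrogens are N9 and N1. Same in both members: C7-N9 and C7-N1 break, and no new bond is drawn between any two atoms. N9 and N1 stay joined and leave as dinitrogen, with N9-N1 drawn triple there. C7 keeps Cl4 and the methylene, and with those two neighbours it is the carbene carbon. Placement of the changed group: the methylene is the atom next to C7, and the group starts one atom further out, at its methylene carbon in the acetoxymethyl member and at its oxygen in the trifluoromethoxy member. No bond inside the group changes as drawn, and each carbene still carries it.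

The zero of both barriers is the reactant at its lowest located minimum; two barriers that lie 1.0 kcal/mol or less apart count as too close to call; the barriers are told in electronic energy, in the gas phase; the energies at both levels rest on the geometries optimised at B3LYP-D3(BJ)/def2-SVP. At B3LYP-D3(BJ)/def2-SVP, the acetoxymethyl member has a barrier of 35.1 kcal/mol and the trifluoromethoxy member one of 31.8 kcal/mol: the two lie 3.3 kcal/mol apart, and the trifluoromethoxy member has the lower barrier. At B3LYP-D3(BJ)/def2-TZVP one finds a barrier of 30.0 kcal/mol for the acetoxymethyl member and of 26.5 kcal/mol for the trifluoromethoxy member; the gap is 3.5 kcal/mol, and the lower barrier is the trifluoromethoxy member's. Between B3LYP-D3(BJ)/def2-SVP and B3LYP-D3(BJ)/def2-TZVP the two barriers move by -5.1 kcal/mol (the acetoxymethyl member) and -5.3 kcal/mol (the trifluoromethoxy member): the gap (the trifluoromethoxy member's barrier less the acetoxymethyl member's) goes from -3.3 kcal/mol to -3.5 kcal/mol and so moves by 0.2 kcal/mol. Over 102 counted pairs, made of 78 reactions of this class, a barrier's move has a median size of 4.3 kcal/mol, a gap's move one of 0.3 kcal/mol, and eight of ten gaps move by no more than 0.7 kcal/mol; the order that is called at B3LYP-D3(BJ)/def2-SVP, in 60 pairs, stands at B3LYP-D3(BJ)/def2-TZVP in 58, is turned round in none and is too close to call in 2; the count holds this pair too. Should a further pair of this class come up, what the gap is at B3LYP-D3(BJ)/def2-SVP serves as the estimate at B3LYP-D3(BJ)/def2-TZVP, and 0.7 kcal/mol is what eight of ten keep within; against a gap's 0.3 kcal/mol, a barrier's own median move is 4.3 kcal/mol: twice as much or more; none of these numbers says how accurate either level is. This pair's gap moves by 0.2 kcal/mol, within the 0.7 kcal/mol that eight of ten keep; and the order stands: the lower barrier is the trifluoromethoxy member's at B3LYP-D3(BJ)/def2-SVP and at B3LYP-D3(BJ)/def2-TZVP.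

How often such an estimate holds was counted on some computed cases of the class; for further cases it may hold less often.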